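B: What does it cost this aryl radical to close its new ring?

A: Here is the step as drawn: `N(C(=O)c1ccccc1)(c1[c:2]cccc1/C=C/C=C1\SC(=S)NC1=O)C[CH:9]=[CH2:3]>>c1cc[c:2]2c(c1/C=C/C=C1\SC(NC1=O)=S)N(C(c1ccccc1)=O)C[C@@H:9]2[CH2:3]`. What happens here is an attack of an aryl radical on an allyl group that closes a five-membered ring.

B: Which atoms react, and what sits around them?

A: C2 is the ring carbon with the open valence. Its neighbour in the ring bears the nitrogen, and the next carbon round bears a chain that carries a sulfur-containing ring. The nitrogen holds a benzoyl group and the allyl group, whose double bond joins C9 to the methylene carbon C3.

B: What has to change between the two drawings?

A: C9-C2 forms, which ties C2 to the inner alkene carbon. C3-C9 turns into a single bond, and in the product C3 is a radical methylene carbon attached to the new ring.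

B: Does the benzoyl group or the chain take part in a drawn bond change?

A: Neither does; both stay attached as they are in the drawings.

B: How long is the double bond in the reactant?

A: The computation yields a C3-C9 separation of 1.32 Å at the path's reactant end.

B: At the transition state, how far apart are C9 and C2, and what does C3-C9 look like?

A: The computed structure has C9-C2 at 2.31 Å at the saddle, beside C3-C9 at 1.34 Å at the transition state.

B: And the product side?

A: Here the calculation gives C9-C2 measuring 1.52 Å at the product end and C3-C9 at 1.48 Å at the end of the path.

B: Back to my opening question, then. How high is the climb?

A: For that, numbers mean gas-phase electronic energy, counted from the starting minimum. The source of the energies and geometries is a neural network potential, OrbMol v2. This step carries a barrier of 2.4 kcal/mol. The barrier belongs to one starting conformer.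

B: Where does the step finish?

A: The new ring comes with a -34.1 kcal/mol reaction energy between the two end minima. The potential was built to copy ωB97M-V in def2-TZVPD.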